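Problem. For the rearrangement `[H]/N=[C:7](/C[CH:4]=[C:8](C)C)[C:2](C)=O>>[H]/N=[C:7]1/C[CH:4]1[C:8](C)(C)[C:2](C)=O`, how high is the barrier, and is the transition state early, central or late? On the convention of the answer: barriers are counted from the reactant as the data set optimised it on its own; unless something else is named they are given in electronic energy, in the gas phase, at B3LYP-D3/TZVP. The RGD1 data set gives the energies, at B3LYP-D3/TZVP; ours, on the set's geometries, are the bond orders and charges, at B3LYP-D3(BJ)/def2-SVP; the set assigned the saddle point to this reaction with a trained classifier, and it reports no path followed from it at a DFT level.

Solution. Read the reactant. C7 is the imine carbon; it carries the acetyl carbon C2 and a methylene group. That methylene group is bonded to C4, the alkene carbon with one hydrogen, and C4 is double-bonded to C8, which bears two methyl groups. Now read the product. C7, the methylene carbon and C4 are bonded to one another in a small ring, and the acetyl group sits on C8, which has become a quaternary carbon outside that ring.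

Setting the two drawings side by side gives the list of changes. C7-C4 forms and closes the small ring. C2-C8 forms and puts the acetyl group on its new carbon. C2-C7 breaks. C8-C4 drops to a single bond. The four reacting atoms C2, C7, C4 and C8 make a ring of four atoms at the saddle point, so the acetyl carbon is held between the carbon it leaves and the carbon it joins.

What does that ring of four look like in distances? The calculation gives C2-C8 at 2.12 Å and C7-C4 at 1.55 Å and C2-C7 at 1.87 Å at the transition state.

How far has each bond changed there? To fix the terms: the charges are IAO charges and the bond orders are of Wiberg's kind, in the IAO basis, at B3LYP-D3(BJ)/def2-SVP on the data set's geometries. For the ring-closing bond, C7-C4 has made 85% of its change in bond order at the transition state. For the two bonds of the acetyl carbon, C2-C8 has made 40% of its change in bond order, and C2-C7 has made 46% of its change in bond order. Comparing the ring closure with each of them: at the transition state, C2-C8 is less advanced than C7-C4, and at the transition state, C7-C4 is further along than C2-C7. The former double bond appears in the calculation as C8-C4 with a bond order of 1.07 at the transition state.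

Where does the saddle point stand between the two sides? Averaged, the three forming and breaking bonds have made 57% of their change in bond order on average, and this is a central transition state. How evenly the changes are shared is put by the calculation as a synchronicity of 0.76 at the transition state.

How high is the saddle point? The calculation gives a barrier in electronic energy at B3LYP-D3/TZVP in the gas phase (above the reactant as the data set optimised it on its own) that comes to 87.6 kcal/mol. How do the two sides compare in energy? The calculation gives a reaction energy in electronic energy at B3LYP-D3/TZVP in the gas phase (between the molecules of the two sides, each as the data set optimised it on its own) that comes to 24.1 kcal/mol. For the back reaction it gives a reverse barrier of 63.5 kcal/mol in electronic energy at B3LYP-D3/TZVP in the gas phase (above the product as the data set optimised it on its own).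

Answer: a barrier of 87.6 kcal/mol in electronic energy at B3LYP-D3/TZVP in the gas phase (above the reactant as the data set optimised it on its own); a central transition state.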